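Which bonds have to be made and broken, and between which labelled atoms, in `O=[c:7]1[o:3][n:6][c:2](-[c:1]2cccc(Cc3ccccc3)c2)[o:5]1>>O=[C:7]=[O:3].c1ccc(Cc2ccc[c:1]([N:6]=[C:2]=[O:5])c2)cc1`?

The step drawn here, read from left to right, is a loss of carbon dioxide from a dioxazolone to an isocyanate (the Lossen type).

One bond has to be made, C1-N6, and three have to be broken: C1-C2, N6-O3 and C7-O5. In the same step C2-O5 rises to a double bond, and O3-C7 rises to a double bond.

The reactant is one neutral molecule with no formal charge. Its five-membered ring runs C7, O3, N6, C2, O5 and back to C7: two carbons, two oxygens and one nitrogen. C7 is the carbonyl carbon of the ring; it carries an oxygen outside the ring by a double bond and is bonded to both ring oxygens, O3 and O5. O3 links C7 to N6, and N6 carries no hydrogen and no substituent. C2 stands between N6 and O5 and carries the one carbon substituent of the ring, an aryl group attached through C1. That aryl group is a benzene ring with a benzyl group meta to C1, where a methylene carbon links it to a second benzene ring. None of these other carbons takes part in a bond that is made or broken.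

N6-O3 and C7-O5 are both bonds of the ring, and breaking the two of them cuts the ring into two fragments. C1-C2 lies outside the ring, and with its loss the aryl group is bonded through C1 to N6. The fragment holding C7 and O3 is carbon dioxide, `O=[C:7]=[O:3]`, with C7 now bearing two double bonds to oxygen. The other fragment is the isocyanate `[O:5]=[C:2]=[N:6][c:1]1cccc(Cc2ccccc2)c1`, with its new group of N6, C2 and O5 on the aryl ring at C1.

In this class one molecule passes through the saddle point; level, geometries and harmonic frequencies: B3LYP-D3(BJ)/def2-SVP; an ideal gas, 298.15 K, 1 atm; barriers count from the reactant at its lowest located minimum. A Gibbs free energy of activation adds to the electronic barrier the changes in zero-point energy, thermal enthalpy and, times minus the temperature, entropy. A correction of -3.7 kcal/mol leads from 42.0 kcal/mol in electronic energy to 38.3 kcal/mol in free energy. The entropy term alone comes to -1.2 kcal/mol: a single molecule keeps its translation and nearly all its rotation on the way to the saddle point. Four in five of 233 counted reactions of the class show a correction from -4.8 kcal/mol to -3.7 kcal/mol, median -4.2 kcal/mol; here it lies at the upper end of that range. Among these reactions a correction of -4.2 kcal/mol brought the electronic barrier to the one in free energy, within a margin of 0.6 kcal/mol, in at least four cases in five. Here: 37.8 kcal/mol with the median correction, 38.3 kcal/mol by the calculation: 0.5 kcal/mol apart, inside the margin.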